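Two bonds have to be made in `CS[CH:6]=[C:1]=O.C1[CH:9]=[CH:4]1>>CS[C@@H:6]1[C:1](=O)[C@H:9]2C[C@@H:4]12`: C6-C4 and C1-C9. Is anything broken outright? As drawn, nothing is: C6-C1 drops to a single bond and C9-C4 drops to a single bond, all in the same step.

Now read the partners. On one side you have `CS[CH:6]=[C:1]=O`, a ketene. C1 is double-bonded to the oxygen and to C6, so it stands between two double bonds. C6 carries one hydrogen and the sulfur of the methylthio group. The other partner is `C1[CH:9]=[CH:4]1`, a cyclopropene. C9 and C4 are its two alkene carbons, each with one hydrogen, and the third ring atom is a methylene carbon that bears no label.

Which end goes to which? Read it off the labels. C6, the carbon with the sulfur, joins C4. C1, the carbon with the oxygen, joins C9. Walk along the connections from C6 to C1, on to C9, on to C4 and back to C6, and you have gone round a four-membered ring. What becomes of the three-membered ring? It stays: C9, C4 and the methylene carbon are still joined to one another in `CS[C@@H:6]1[C:1](=O)[C@H:9]2C[C@@H:4]12`, now by single bonds alone, and the two rings share C9-C4. What stays on C1? The oxygen, so the four-membered ring is a cyclobutanone with C1 as its carbonyl carbon, and the methylthio group remains on C6, right beside it. How many ring atoms does the product have? Five carbons: the four of the cyclobutanone and the methylene carbon. The methyl group, the sulfur, the oxygen and the methylene carbon all keep their neighbours as drawn.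

How high is the pass between these structures? Energies are electronic, at B3LYP-D3(BJ)/def2-SVP; the barrier is counted from the complex of the two partners; each number in a solvent rests on single points at the gas-phase geometries and is set against the gas phase; 0.5 kcal/mol or less counts as about the same. For this step the calculation finds a barrier of 15.2 kcal/mol in the gas phase. In the conductor-like model acetonitrile lowers the barrier by 1.7 kcal/mol and toluene lowers it by 0.9 kcal/mol. In SMD acetonitrile lowers the barrier by 1.8 kcal/mol and toluene lowers it by 0.8 kcal/mol. Which of the two continuum models is used, the conductor-like one or SMD, moves the barrier by no more than 0.5 kcal/mol for either solvent. The charges are IAO charges. The labelled atoms are C6 and C1 of the ketene and C9 and C4 of the cyclopropene as drawn; at them C6-C4 and C1-C9 form, and C6-C1 and C9-C4 drop to single bonds. At the transition state the labelled atoms bear 0.24 e less charge, signs aside, than at the reactant end of the path. Take 100 steps computed alike whose labelled atoms bear over 0.10 e less charge, signs aside, at the transition state: acetonitrile in the conductor-like model lowers the barrier in 31 of them, leaves it about the same in 37 and raises it in 32; this step is among the 31 with the lower barrier; in SMD acetonitrile lowers this step's barrier.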